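Look at which groups sit on the reacting atoms in `O=C(C(F)(F)F)[C@H:5]1[CH:7]=[N:3][CH2:6]1>>O=C(C(F)(F)F)/[CH:5]=[CH:7]\[N:3]=[CH2:6]`. C5 is a ring carbon carrying one hydrogen and a carbonyl group, and that carbonyl carries a trifluoromethyl group. C6 is the methylene end of the ring. C7, the neighbour of C5, is joined to N3 by a double bond. The ring of the reactant has four atoms. The step drawn here, read from left to right, is a four-electron ring opening of a 1-azetine. What has to change? C5-C6 breaks, C5-C7 rises to a double bond, N3-C6 rises to a double bond, and C7-N3 drops to a single bond.

What stays open? How high is the climb to the saddle point, which number do you call its barrier, and from which point do you count it? Fix the convention for a start: energies are given in electronic energy at ωB97M-V/def2-TZVP//B3LYP-D3(BJ)/def2-SVP in the gas phase, unless something else is named, and a barrier is counted from the reactant at its lowest located minimum.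

So how high is it? The calculation gives a 33.5 kcal/mol barrier in electronic energy above the reactant at its lowest located minimum at ωB97M-V/def2-TZVP//B3LYP-D3(BJ)/def2-SVP in the gas phase. Now move on from the bare electronic energy. Take zero-point energy next, and you arrive at a 32.0 kcal/mol barrier in electronic energy with zero-point energy above the reactant at its lowest located minimum at ωB97M-V/def2-TZVP//B3LYP-D3(BJ)/def2-SVP in the gas phase. Going from electronic energy to electronic energy with zero-point energy at B3LYP-D3(BJ)/def2-SVP in the gas phase lowers the barrier, counted from the reactant at its lowest located minimum, by 1.4 kcal/mol. And enthalpy? Here you find a 31.9 kcal/mol barrier in enthalpy above the reactant at its lowest located minimum at ωB97M-V/def2-TZVP//B3LYP-D3(BJ)/def2-SVP in the gas phase. What about free energy? The harmonic treatment yields a 32.7 kcal/mol barrier in free energy (harmonic, 1 atm) above the reactant at its lowest located minimum at ωB97M-V/def2-TZVP//B3LYP-D3(BJ)/def2-SVP in the gas phase. Going from electronic energy to free energy (harmonic, 1 atm) at B3LYP-D3(BJ)/def2-SVP in the gas phase moves the barrier, counted from the reactant at its lowest located minimum, by 0.8 kcal/mol, which counts as about the same. Treat the low modes after Grimme, and the computed value is a 32.4 kcal/mol barrier in free energy (low modes after Grimme, 1 atm) above the reactant at its lowest located minimum at ωB97M-V/def2-TZVP//B3LYP-D3(BJ)/def2-SVP in the gas phase.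

A standard state fixes the pressure or concentration of each species to which a free energy is referred. Change the standard state, and the harmonic treatment comes to a 32.7 kcal/mol barrier in free energy (harmonic, 1 M) above the reactant at its lowest located minimum at ωB97M-V/def2-TZVP//B3LYP-D3(BJ)/def2-SVP in the gas phase. That same standard state, with the low modes after Grimme, carries a 32.4 kcal/mol barrier in free energy (low modes after Grimme, 1 M) above the reactant at its lowest located minimum at ωB97M-V/def2-TZVP//B3LYP-D3(BJ)/def2-SVP in the gas phase.

Now, from where do you count? One molecule reacts here. The minimum at the reactant end of the path is a starting point of its own, and from it you read a 32.4 kcal/mol barrier in electronic energy above the minimum at the reactant end of the path at ωB97M-V/def2-TZVP//B3LYP-D3(BJ)/def2-SVP in the gas phase.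

Where does the step lead? It leads to the open chain on the right of the arrow. The step shows a reaction energy in electronic energy between the minima at the two ends of the path at B3LYP-D3(BJ)/def2-SVP in the gas phase that comes to -10.5 kcal/mol. The path has a reaction energy in electronic energy between the minima at the two ends of the path at ωB97M-V/def2-TZVP//B3LYP-D3(BJ)/def2-SVP in the gas phase that comes to -4.0 kcal/mol.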